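Which groups sit at the reacting atoms of `[CH2:3]=[N+:8]=[N-:1].FC(F)(F)Oc1ccc([C:2]#[N:9])cc1>>FC(F)(F)Oc1ccc([C:2]2=[N:9][N:1]=[N:8][CH2:3]2)cc1`? On the left, C3 is a methylene end with two hydrogens, double-bonded to N8, and N8 is double-bonded to the terminal N1. In the other reactant, C2 carries a benzene ring, and the para position of that ring bears a trifluoromethoxy group, attached through its oxygen. N9 is the terminal nitrogen of the cyano group and carries no substituent.

As drawn, from left to right, this step is a 1,3-dipolar cycloaddition of a diazo compound to a nitrile.

What is each molecule? The diazo compound `[CH2:3]=[N+:8]=[N-:1]` is a chain of three heavy atoms, with a formal positive charge on N8 and a formal negative charge on N1. The nitrile `[N:9]#[C:2]c1ccc(OC(F)(F)F)cc1` has no formal charges as drawn. The product `FC(F)(F)Oc1ccc([C:2]2=[N:9][N:1]=[N:8][CH2:3]2)cc1` is one molecule with a five-membered ring made up of C2, N9, N1, N8 and C3. The substituted benzene ring stands on C2, and the drawing of the product has no formal charges.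

Which bonds are new, and which are gone? Two bonds form. C3-C2 joins the methylene carbon to the nitrile carbon, and N1-N9 joins the terminal nitrogen of the diazo unit to the nitrile nitrogen. No connection between two atoms breaks as drawn. C3-N8 drops to a single bond. C2-N9 is drawn triple on the left and double on the right.

The comparison is of electronic energies in the gas phase; each reaction energy is taken between the separate, relaxed molecules of the two sides; the geometries come from B3LYP-D3(BJ)/def2-SVP and stay the same at both levels. At B3LYP-D3(BJ)/def2-SVP this step's reaction energy is -14.4 kcal/mol; at B3LYP-D3(BJ)/def2-TZVP it is -10.3 kcal/mol: a shift of +4.1 kcal/mol. Over 63 counted steps of this class, the median shift is +4.6 kcal/mol, with eight of ten between +3.6 kcal/mol and +6.5 kcal/mol; this step, one of those counted, lies inside that span. For a further step in this class, add 4.6 kcal/mol to its reaction energy at B3LYP-D3(BJ)/def2-SVP to estimate the one at B3LYP-D3(BJ)/def2-TZVP, usually to within 1.9 kcal/mol, as far as that span reaches from the median; the margin is on the shift between the two levels alone, not on how accurate either level is. For this step the rule yields -14.4 kcal/mol plus 4.6 kcal/mol, that is -9.8 kcal/mol; at B3LYP-D3(BJ)/def2-TZVP the calculation gives -10.3 kcal/mol; the difference, 0.5 kcal/mol, is inside the margin.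

How often such an estimate holds was counted on some computed cases of the class; for further cases it may hold less often.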